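How far does the barrier of this step depend on the level of theory?

Let us begin with the ring of atoms in which the bonds change, and read it off the reaction as drawn: `N#CC[N:5]=[N+:9]=[N-:8].CC(=O)c1ccc(C[C:4]#[CH:1])cc1>>CC(=O)c1ccc(C[c:4]2[n:5](CC#N)[n:9][n:8][cH:1]2)cc1`. At the saddle point the reacting atoms form a ring of five atoms: N5, N9 and N8 from `N#CC[N:5]=[N+:9]=[N-:8]`, with C4 and C1 from `[CH:1]#[C:4]Cc1ccc(C(C)=O)cc1`. In the azide, N5 carries the cyanomethyl group. In the alkyne, C1 carries a hydrogen, and C4 carries the methylene group linked to the benzene ring with the acetyl group. The two new bonds are N5-C4 and N8-C1. C4-C1, drawn as a triple bond in the alkyne, is a ring bond in `CC(=O)c1ccc(Cc2cnnn2CC#N)cc1`. As drawn, from left to right, this step is a 1,3-dipolar cycloaddition of an azide to an alkyne.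

The saddle point and the minima on both sides were optimised at B3LYP-D3(BJ)/def2-SVP, and every other level here is a single point on those structures. How high is the barrier at the level of the optimisation? What does each other level give for the barrier and the reaction energy, and how large is each shift?

For the energies, the level is B3LYP-D3(BJ)/def2-SVP in the gas phase, the energies are given in electronic energy and a barrier is counted from the complex of the two partners, unless something else is named. The calculation gives an 18.7 kcal/mol barrier above the complex of the two partners, in electronic energy at B3LYP-D3(BJ)/def2-SVP in the gas phase. Across the whole step there is a -68.6 kcal/mol reaction energy between the minima at the two ends of the path, in electronic energy at B3LYP-D3(BJ)/def2-SVP in the gas phase.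

The next level keeps the basis set and changes the functional. Here the saddle point has a 19.3 kcal/mol barrier above the complex of the two partners, in electronic energy at B3LYP/def2-SVP//B3LYP-D3(BJ)/def2-SVP in the gas phase. The step as a whole comes to a -68.5 kcal/mol reaction energy between the minima at the two ends of the path, in electronic energy at B3LYP/def2-SVP//B3LYP-D3(BJ)/def2-SVP in the gas phase. In electronic energy in the gas phase, the change from B3LYP-D3(BJ)/def2-SVP to B3LYP/def2-SVP//B3LYP-D3(BJ)/def2-SVP moves the barrier, counted from the complex of the two partners, by 0.6 kcal/mol: the two values count as about the same.

Now return to the functional of the optimisation and change the basis set. This gives us a 17.3 kcal/mol barrier above the complex of the two partners, in electronic energy at B3LYP-D3(BJ)/6-31G(d)//B3LYP-D3(BJ)/def2-SVP in the gas phase. For the whole step we find a -70.1 kcal/mol reaction energy between the minima at the two ends of the path, in electronic energy at B3LYP-D3(BJ)/6-31G(d)//B3LYP-D3(BJ)/def2-SVP in the gas phase. In electronic energy in the gas phase, the change from B3LYP-D3(BJ)/def2-SVP to B3LYP-D3(BJ)/6-31G(d)//B3LYP-D3(BJ)/def2-SVP lowers the barrier, counted from the complex of the two partners, by 1.4 kcal/mol.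

One level remains, and in it both the functional and the basis set change. The saddle point now stands at a 17.9 kcal/mol barrier above the complex of the two partners, in electronic energy at B3LYP/6-31G(d)//B3LYP-D3(BJ)/def2-SVP in the gas phase. Over the whole step, the result is a -70.0 kcal/mol reaction energy between the minima at the two ends of the path, in electronic energy at B3LYP/6-31G(d)//B3LYP-D3(BJ)/def2-SVP in the gas phase. In electronic energy in the gas phase, the change from B3LYP-D3(BJ)/def2-SVP to B3LYP/6-31G(d)//B3LYP-D3(BJ)/def2-SVP moves the barrier, counted from the complex of the two partners, by 0.8 kcal/mol: the two values count as about the same.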